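Reading the drawing: `C[S@:6](=[O:1])[S:5][CH2:4]c1cc(F)cc(F)c1>>C[S:6][OH:1].Fc1cc(F)cc([CH:4]=[S:5])c1`. S6 carries a methyl group and the oxygen O1, and its third bond goes to S5. S5 links on to C4, which bears H4 and an aryl ring with two fluorines meta to C4.

The step drawn here, read from left to right, is a syn elimination of a thiosulfinate over five centres, giving a thiocarbonyl compound and a sulfenic acid.

From the drawing, H4-O1 forms, H4-C4 breaks and S5-S6 breaks. C4-S5 rises to a double bond and S6-O1 drops to a single bond. At the transition state the reacting atoms form a ring of five atoms.

What height to guess from the structures alone? The forecaster reasoned that S5-S6 would cost less to break than a carbon-sulfur bond. The forecaster judged that the two fluorines would act only inductively, with effects that should largely cancel. It concluded that the barrier should be lower than for a comparable step breaking a carbon-sulfur bond. For the overall energy, the forecaster reasoned that the new pi bond between C4 and S5 would be weak. It expected the step to be uphill in electronic energy, with conjugation to the aryl ring moderating the cost.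

Now the numbers. Unless something else is named, an energy here is an electronic energy at ωB97M-V/def2-TZVP on geometries from B3LYP-D3(BJ)/def2-SVP in the gas phase, and a barrier is counted from the reactant at its lowest located minimum. Start with the bare electronic energy: the calculation has a barrier of 25.0 kcal/mol in electronic energy above the reactant at its lowest located minimum at ωB97M-V/def2-TZVP//B3LYP-D3(BJ)/def2-SVP in the gas phase. The blind forecast of 29.0 kcal/mol for the barrier in electronic energy above the reactant at its lowest located minimum at ωB97M-V/def2-TZVP//B3LYP-D3(BJ)/def2-SVP in the gas phase lies 4.0 kcal/mol over the calculated value.

Next, walk through the kinds of energy for this same saddle point. Zero-point energy comes first, with a barrier of 21.3 kcal/mol in electronic energy with zero-point energy above the reactant at its lowest located minimum at ωB97M-V/def2-TZVP//B3LYP-D3(BJ)/def2-SVP in the gas phase. Put as a shift, going from electronic energy to electronic energy with zero-point energy at B3LYP-D3(BJ)/def2-SVP in the gas phase lowers the barrier, counted from the reactant at its lowest located minimum, by 3.7 kcal/mol.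

The enthalpy of activation is the enthalpy difference between the saddle point and the reactant, that is, zero-point energy and thermal motion on top of the electronic energy. Here the count stands at a barrier of 21.2 kcal/mol in enthalpy above the reactant at its lowest located minimum at ωB97M-V/def2-TZVP//B3LYP-D3(BJ)/def2-SVP in the gas phase.

Free energy is the next stop, with a barrier of 21.2 kcal/mol in free energy (harmonic, 1 atm) above the reactant at its lowest located minimum at ωB97M-V/def2-TZVP//B3LYP-D3(BJ)/def2-SVP in the gas phase. Changing the treatment of the low modes brings a barrier of 21.3 kcal/mol in free energy (low modes after Grimme, 1 atm) above the reactant at its lowest located minimum at ωB97M-V/def2-TZVP//B3LYP-D3(BJ)/def2-SVP in the gas phase. Switching the standard state, the harmonic count reads as a barrier of 21.2 kcal/mol in free energy (harmonic, 1 M) above the reactant at its lowest located minimum at ωB97M-V/def2-TZVP//B3LYP-D3(BJ)/def2-SVP in the gas phase. The low-mode count under that switch comes out as a barrier of 21.3 kcal/mol in free energy (low modes after Grimme, 1 M) above the reactant at its lowest located minimum at ωB97M-V/def2-TZVP//B3LYP-D3(BJ)/def2-SVP in the gas phase.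

Where does the count start? The minimum at the reactant end of the path is a starting point of its own, and from there the saddle point stands at a barrier of 23.9 kcal/mol in electronic energy above the minimum at the reactant end of the path at ωB97M-V/def2-TZVP//B3LYP-D3(BJ)/def2-SVP in the gas phase.

Where does the step lead? The path ends with a reaction energy of 15.0 kcal/mol in electronic energy between the minima at the two ends of the path at ωB97M-V/def2-TZVP//B3LYP-D3(BJ)/def2-SVP in the gas phase. The geometry method has a reaction energy of 3.8 kcal/mol in electronic energy between the minima at the two ends of the path at B3LYP-D3(BJ)/def2-SVP in the gas phase. The two sides stand at a reaction energy of 19.8 kcal/mol in electronic energy between the separate, relaxed molecules of the two sides at ωB97M-V/def2-TZVP//B3LYP-D3(BJ)/def2-SVP in the gas phase. The blind forecast of 12.0 kcal/mol for the reaction energy in electronic energy between the separate, relaxed molecules of the two sides at ωB97M-V/def2-TZVP//B3LYP-D3(BJ)/def2-SVP in the gas phase lies 7.8 kcal/mol under the calculated value.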